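One bond has to be made and one broken in `[H]/[N:4]=[C:9](/[O:1]C)[CH:8]=[CH2:6]>>C[O:1][CH2:6][CH:8]=[C:9]=[NH:4]`: C6-O1 forms and O1-C9 breaks. The starting material, `[H]/[N:4]=[C:9](\[CH:8]=[CH2:6])[O:1]C`, carries its methoxy group on C9, the carbon that also holds N4 and the vinyl group. C6 is the terminal carbon of that vinyl group, joined to C9 through C8. The methoxy group moves from C9 to C6, and O1 keeps its methyl group on the way. The rest of the skeleton has to rearrange around that move: C6-C8 drops to a single bond and C8-C9 rises to a double bond. N4-C9 is drawn double on both sides. The product, `C[O:1][CH2:6][CH:8]=[C:9]=[NH:4]`, has C8, C9 and N4 in a row joined by two double bonds, with the methoxy group now on C6.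

The saddle point and the minima on both sides were optimised at B3LYP-D3(BJ)/def2-SVP in the gas phase; every other level here is a single point on those structures. At the saddle point four of the five labelled atoms form a ring, and N4-C9, a bond that changes only in its computed order, lies outside it. A barrier quoted in a paper is a barrier at some level. I want to see this one at each level on hand. How high is the climb for this shift? How much does the number differ from level to level? What does the dispersion term do to it? And where does the product end up relative to the starting material?

To keep the figures straight: unless something else is named, an energy here is an electronic energy at B3LYP-D3(BJ)/def2-SVP in the gas phase, and a barrier is counted from the minimum at the reactant end of the path. Start with the dispersion term. At B3LYP-D3(BJ)/def2-SVP, in electronic energy, the D3(BJ) dispersion term moves the barrier, counted from the minimum at the reactant end of the path, by 0.4 kcal/mol, which counts as about the same. Next comes the remaining level on hand. Going from B3LYP-D3(BJ)/def2-SVP to M06-2X/def2-TZVP//B3LYP-D3(BJ)/def2-SVP, in electronic energy in the gas phase, raises the barrier, counted from the minimum at the reactant end of the path, by 2.8 kcal/mol. Now the barriers themselves. With the saddle point and the minima on both sides kept as optimised at B3LYP-D3(BJ)/def2-SVP, the barrier in electronic energy above the minimum at the reactant end of the path in the gas phase comes to 73.4 kcal/mol at B3LYP-D3(BJ)/def2-SVP, 73.8 kcal/mol at B3LYP/def2-SVP and 76.2 kcal/mol at M06-2X/def2-TZVP.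

Now the two ends of the path. The starting material and the product stand apart by a 24.2 kcal/mol reaction energy in electronic energy between the minima at the two ends of the path at B3LYP-D3(BJ)/def2-SVP in the gas phase. The same pair of minima shows a 24.0 kcal/mol reaction energy in electronic energy between the minima at the two ends of the path at B3LYP/def2-SVP//B3LYP-D3(BJ)/def2-SVP in the gas phase. Those two structures also carry a 23.3 kcal/mol reaction energy in electronic energy between the minima at the two ends of the path at M06-2X/def2-TZVP//B3LYP-D3(BJ)/def2-SVP in the gas phase.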